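`C=C/[CH:1]=[CH:8]\[CH:7]=[CH:2]/[CH2:3]c1ccoc1>>C=C[CH2:1]/[CH:8]=[CH:7]\[CH:2]=[CH:3]\c1ccoc1`

`C=C/[CH:1]=[CH:8]\[CH:7]=[CH:2]/[CH2:3]C1CCC1>>C=C[CH2:1]/[CH:8]=[CH:7]\[CH:2]=[CH:3]\C1CCC1`

The two reactions drawn here belong to one class: read from left to right, each is a [1,5]-sigmatropic hydrogen shift.

One group is swapped between the two structures: the 3-furyl member carries a 3-furyl group on C3, and the cyclobutyl member carries a cyclobutyl group on C3. The 3-furyl group is a furan ring of five atoms, four carbons and one oxygen, joined to the chain through a ring carbon. The cyclobutyl group is a saturated ring of four carbons. Each molecule is an open chain of seven carbons with three double bonds in a row, a single bond between each pair. A vinyl group sits on C1, and at the other end of the chain C3 is a saturated carbon that carries H3. In both reactions the C3-H3 bond breaks and the H3-C1 bond forms. Along the chain, C8-C1 drops to a single bond, C7-C8 rises to a double bond, C2-C7 drops to a single bond and C3-C2 rises to a double bond. The changed group therefore sits directly on a reacting atom, C3, the carbon that gives up H3. Each product has C1 as a saturated carbon between the vinyl group and a diene running from C8 to C3, with the changed group on C3, the end carbon of that diene.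

The numbers compared are electronic energies in the gas phase; no structure is optimised anew for either level: the geometries are those of B3LYP-D3(BJ)/def2-SVP; both members' barriers are counted from the reactant at its lowest located minimum; at 1.0 kcal/mol or less a gap counts as too close to call.

At B3LYP/def2-SVP the calculation gives 39.3 kcal/mol for the 3-furyl member and 42.5 kcal/mol for the cyclobutyl member; the gap is 3.2 kcal/mol, and the lower barrier is the 3-furyl member's.

The 3-furyl member's barrier stands at 36.4 kcal/mol and the cyclobutyl member's at 39.7 kcal/mol at B3LYP-D3(BJ)/def2-SVP, a gap of 3.3 kcal/mol with the 3-furyl member as the lower.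

The barriers move by -2.9 kcal/mol for the 3-furyl member and by -2.8 kcal/mol for the cyclobutyl member between B3LYP/def2-SVP and B3LYP-D3(BJ)/def2-SVP; the cyclobutyl member's barrier less the 3-furyl member's makes a gap of +3.2 kcal/mol before the change and of +3.3 kcal/mol after, a move of 0.1 kcal/mol.

Among 243 counted pairs that 139 reactions of the class form, the sizes of the moves have these medians: 2.5 kcal/mol for a barrier, 0.3 kcal/mol for a gap; for eight of ten gaps the move is 0.8 kcal/mol or less; of the 113 pairs with a called gap at B3LYP/def2-SVP the order is the same at B3LYP-D3(BJ)/def2-SVP for 99, the other way round for 1 and too close to call for 13; this pair is one of those counted.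

Should a further pair of this class come up, the gap at B3LYP/def2-SVP stands for the gap at B3LYP-D3(BJ)/def2-SVP, give or take 0.8 kcal/mol in eight cases of ten; a barrier by itself moves by 2.5 kcal/mol in the median, at least twice as far as a gap (0.3 kcal/mol); how true either level is lies outside these numbers.

With 0.1 kcal/mol, the move of this pair's gap lies within the allowance of 0.8 kcal/mol; and the order stands: the lower barrier is the 3-furyl member's at B3LYP/def2-SVP and at B3LYP-D3(BJ)/def2-SVP.

How often such an estimate holds was counted on some computed cases of the class; for further cases it may hold less often.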